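`CS[C:10]1=[C:5](C)[C@@H:9]2[CH:7]=[C:6](C)[C@H:4]1[O:1][C:11]2=O`

A: The bonds to break are C9-C11 and C4-O1, and the reaction as drawn is `CS[C:10]1=[C:5](C)[C@@H:9]2[CH:7]=[C:6](C)[C@H:4]1[O:1][C:11]2=O>>CS[c:10]1[cH:4][c:6](C)[cH:7][cH:9][c:5]1C.O=[C:11]=[O:1]`. As drawn, from left to right, this step is a retro-Diels-Alder loss of carbon dioxide from the bicyclic adduct of a 2-pyrone and an alkyne.

B: Walk me through the reactant. What joins C9 and C4?

A: Three bridges. C11 and O1 make up one of them, an ester link: C9 carries the carbonyl carbon C11, and O1 ties C11 to C4. The second bridge is C7 and C6, with a double bond between them and a methyl group on C6. The third is C5 and C10, again double bonded, with a methyl group on C5 and the methylthio group on C10.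

B: And the carbon ring that remains?

A: It runs C4, C6, C7, C9, C5, C10, and every one of those atoms stays in the arene drawn on the right.

B: What becomes of the bridge atoms?

A: C11 leaves with O1 and its carbonyl oxygen, and O1-C11 rises to a double bond in the carbon dioxide.

B: Then two bonds break and one small molecule leaves. What do we follow along the path?

A: The lengths and bond orders of the two breaking bonds, and the energy. Bond orders are Wiberg bond orders in the IAO basis and charges are IAO charges. The level is B3LYP-D3(BJ)/def2-SVP in the gas phase and the energies are given in electronic energy, unless something else is named; a barrier is counted from the minimum at the reactant end of the path.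

B: Which lengths do C9-C11 and C4-O1 have on the climb?

A: 4% into the stretch of the path in which the bonds change, the electronic energy at B3LYP-D3(BJ)/def2-SVP in the gas phase stands at 5.6 kcal/mol above the minimum at the reactant end of the path; C9-C11 is 1.57 Å long (bond order 0.88), C4-O1 is 1.60 Å long (0.81).

B: How high is the climb as a whole?

A: The climb comes out as a barrier of 15.9 kcal/mol in electronic energy above the minimum at the reactant end of the path at B3LYP-D3(BJ)/def2-SVP in the gas phase. Beside it stands a barrier of 20.5 kcal/mol in electronic energy above the minimum at the reactant end of the path at ωB97M-V/def2-TZVP//B3LYP-D3(BJ)/def2-SVP in the gas phase.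

B: Where does the transition state lie on the path?

A: The transition state lies at 36% of the stretch of the path in which the bonds change. Judged by how far the bond changes have come, the transition state is early.

B: Do C9-C11 and C4-O1 change together or one after the other?

A: Along the path C4-O1 changes before C9-C11.

B: Where does each reach the middle of its change?

A: C4-O1 reaches half of its change at 35% of the stretch of the path in which the bonds change, and C9-C11 reaches half of its change at 52% of that stretch.

B: And at the transition state, which of the two has come further?

A: C4-O1 is further along than C9-C11 at the transition state.

B: Which lengths do C9-C11 and C4-O1 reach past the transition state?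

A: 97% into the stretch of the path in which the bonds change, the electronic energy at B3LYP-D3(BJ)/def2-SVP in the gas phase stands at 21.1 kcal/mol below the minimum at the reactant end of the path; C9-C11 is 2.37 Å long (bond order 0.08), C4-O1 is 2.40 Å long (0.02). At 97% of that stretch the path is not yet at its end: the energy there lies 29.2 kcal/mol above the minimum at the product end of the path. The calculation gives a reaction energy in electronic energy between the minima at the two ends of the path at B3LYP-D3(BJ)/def2-SVP in the gas phase that comes to -50.3 kcal/mol.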